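The forecaster's thought begins with this drawing: `C[C@:4]1([CH:2]=O)[CH:9]=[CH:8][CH:5]=[C:7]1C=O>>C[C:4]1=[CH:9][CH:8]=[CH:5][C@@:7]1(C=O)[CH:2]=O`. It thought of a formyl group moving round a ring. As drawn, from left to right, this step is a [1,5]-sigmatropic shift of an acyl group around a cyclopentadiene ring.

I read the drawing myself and commit to what it shows. The ring has five atoms: C4, C9, C8, C5 and C7. C4 bears the methyl group and the formyl group whose carbon is C2. C7 bears the second formyl group. The ring double bonds stand at C8-C9 and C7-C5. The bond C2-C4 breaks and C2-C7 forms. C4-C9 rises to a double bond, and so does C5-C8. C7-C5 drops to a single bond, and so does C8-C9. In the product, C7 carries both formyl groups. C4 keeps the methyl group and now stands on a ring double bond.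

That is the bookkeeping. Now I follow the forecaster's chain, one link at a time.

The forecaster reasoned that an acyl group should migrate readily. The forecaster argued that a trigonal migrating carbon would help, because its carbonyl pi system could overlap with the ring termini in a bridged transition state. The forecaster judged that this overlap would keep the barrier down.

Next come the two ends of the step. The forecaster thought that the reactant would gain from one formyl group conjugated with the ring diene. The forecaster inferred that the product would lose that conjugation and would sit above the reactant. A product above the reactant should push the transition state past the midpoint. The forecaster pictured C2 bridging the two ring termini. The forecaster expected C2-C7 to be a little shorter than C2-C4 there. The forecaster concluded that the transition state would be late. It inferred one value for the barrier and one value for each of the two lengths.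

Now I turn to the calculation. One convention comes before any energy: energies are given in electronic energy at PBE0-D3(BJ)/def2-TZVP//B3LYP-D3(BJ)/def2-SVP in the gas phase, unless something else is named, and a barrier is counted from the minimum at the reactant end of the path.

I take the two ends of the path. The calculation gives a reaction energy in electronic energy between the minima at the two ends of the path at PBE0-D3(BJ)/def2-TZVP//B3LYP-D3(BJ)/def2-SVP in the gas phase that comes to 4.7 kcal/mol.

Then I commit to the height of the pass. The path has a barrier of 12.9 kcal/mol in electronic energy above the minimum at the reactant end of the path at PBE0-D3(BJ)/def2-TZVP//B3LYP-D3(BJ)/def2-SVP in the gas phase. The blind forecast of 18.0 kcal/mol for the barrier in electronic energy above the minimum at the reactant end of the path at PBE0-D3(BJ)/def2-TZVP//B3LYP-D3(BJ)/def2-SVP in the gas phase came out 5.1 kcal/mol too high. The path runs in one stage.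

I go to the geometry now, one bond at a time. I begin with the bond that breaks. The optimised structure has a C2-C4 distance of 1.55 Å at the reactant end of the path. Then comes a C2-C4 distance of 1.93 Å at the transition state. The forecast of 2.15 Å for C2-C4 came out 0.22 Å too long.

Now the bond that forms. The calculation finds a C2-C7 distance of 1.88 Å. On this length, the forecast of 2.05 Å for C2-C7 came out 0.17 Å too long. Then I read a C2-C7 distance of 1.55 Å at the product end of the path. Side by side, C2-C7 at the transition state, 1.88 Å, is shorter than C2-C4, 1.93 Å.

Lengths are one ruler. Bond orders are the next, and here bond orders are Wiberg bond orders in the IAO basis and charges are IAO charges, at B3LYP-D3(BJ)/def2-SVP. The two bonds in play carry a C2-C7 bond order of 0.44 at the transition state and a C2-C4 bond order of 0.39. Around the ring I note a C4-C9 bond order of 1.34 and a C5-C8 bond order of 1.50. Two more ring bonds show a C7-C5 bond order of 1.24 and a C8-C9 bond order of 1.38.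

I check the charges too, each atom beside itself. The migrating carbon has a charge of 0.26 e on C2 at the reactant end of the path and a charge of 0.27 e on C2 at the transition state. The carbon it leaves has a charge of -0.02 e on C4 at the reactant end of the path and a charge of 0.01 e on C4 at the transition state. The carbon it reaches has a charge of -0.06 e on C7 at the reactant end of the path and a charge of -0.07 e on C7 at the transition state.

How far has each bond come? C2-C7 has made 48% of its change in bond order. C2-C4 has made 60% of its change in bond order. On average the two forming and breaking bonds stand at 54% of their change in bond order. The calculation also gives a synchronicity of 0.89 at the transition state. On the question of position, the blind forecast that the transition state would be late does not hold: the saddle point is central.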